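The job in `N#Cc1cccc([C:6]#[N+:1][O-:3])c1.C[C:5](F)=[CH2:7]>>C[C@@:5]1(F)[C:6](c2cccc(C#N)c2)=[N:1][O:3][CH2:7]1` is to make two new bonds, C6-C5 and O3-C7, while C6-N1 drops to a double bond and C5-C7 drops to a single bond. As drawn, nothing breaks outright.

Start with the left-hand molecule. It is an aryl nitrile oxide: a benzene ring carrying C6 on one carbon, with C6 triple-bonded to N1 and N1 bonded to O3. The drawing puts a positive formal charge on N1 and a negative one on O3. A cyano group stands on the benzene ring, meta to C6, and none of its atoms carries a label. It is a bystander in this step and comes through into the product unchanged. Take care to keep it apart from C6-N1, which looks like it on the page.

The partner is a small alkene with three carbons. C5 carries a fluorine and a methyl group and is double-bonded to C7, a plain methylene end.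

Now join them up. C6 bonds to C5, the carbon with the fluorine, and O3 bonds to C7, the methylene end. So in the drawn product the oxygen is attached to the methylene carbon, and the carbon bearing the aryl group is attached to the carbon bearing fluorine and methyl. Read around the product ring: C5, C6, N1, O3, C7 and back to C5, so the ring has five atoms. Its one double bond is C6-N1, and N1 stays bonded to O3 by a single line, as in the starting drawing. In the product N1 and O3 carry no formal charge. C5 now holds four different groups, fluorine, methyl, C6 and C7, and the product is drawn as one hand of that stereocentre.

Both new bonds belong to the same step, and at the transition state the reacting atoms form a ring of five atoms. How high is that pass?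

Energies are electronic, at B3LYP-D3(BJ)/def2-SVP; the barrier is counted from the complex of the two partners; each number in a solvent rests on single points at the gas-phase geometries and is set against the gas phase; 0.5 kcal/mol or less counts as about the same. The calculation finds a barrier of 21.1 kcal/mol in the gas phase. None of the four media moves the barrier by more than 0.5 kcal/mol: acetonitrile up 0.1 in the conductor-like model and up 0.3 in SMD, toluene up 0.1 and up 0.5: all four count as about the same as in the gas phase. By charge is meant the IAO charge. The labelled atoms are C6, N1 and O3 of the nitrile oxide unit and C5 and C7 of the alkene; at them C6-C5 and O3-C7 form, C6-N1 drops to a double bond and C5-C7 drops to a single bond. Signs aside, the labelled atoms bear 0.30 e less charge at the transition state than at the reactant end of the path. In every 100 of the 7,221 steps computed alike whose labelled atoms bear over 0.10 e less charge, signs aside, at the transition state, acetonitrile in the conductor-like model lowers the barrier in 31, raises it in 32 and leaves it about the same in 37: this step belongs to the 37 with about the same barrier; in SMD acetonitrile leaves this step's barrier about the same.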